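Which bonds have to be made and which broken in `C/[N+:9]([CH2-:4])=[CH:1]/C#N.C/[CH:8]=[CH:3]/C=O>>C[N:9]1[CH2:4][C@H:3](C=O)[C@@H:8](C)[C@@H:1]1C#N`?

The step drawn here, read from left to right, is a 1,3-dipolar cycloaddition of an azomethine ylide to an alkene.

What stands on the left? The ylide is a chain of three atoms: C4, N9 and C1. C4 is a methylene end and carries the negative charge. N9 carries the positive charge and a methyl group, and a double bond joins it to C1. C1 holds one hydrogen and the cyano group. The alkene has its double bond between C8 and C3. C8 holds a methyl group and one hydrogen, and C3 holds a formyl group and one hydrogen. As drawn, the methyl and formyl groups stand trans across the double bond.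

What stands on the right? The product is one molecule with no formal charges, a five-membered ring of N9, C4, C3, C8 and C1.

Which bonds are new and which are gone? Two bonds form: C1-C8 and C4-C3. C8-C3 drops to a single bond. The nitrogen-carbon double bond of the ylide is a single bond in the ring. No pair of atoms bonded on the left stands unbonded on the right. C1, C8 and C3 each keep one hydrogen and are stereocentres as drawn.

The geometries come from B3LYP-D3(BJ)/def2-SVP and stay the same at both levels; all energies are electronic energies in the gas phase; each reaction energy is taken between the separate, relaxed molecules of the two sides. This step's reaction energy reads -51.2 kcal/mol at B3LYP-D3(BJ)/def2-SVP and -59.3 kcal/mol at ωB97M-V/def2-TZVP; the shift is -8.1 kcal/mol. Within the class, over 449 counted steps, the shift has its median at -6.9 kcal/mol; -8.5 kcal/mol to -5.0 kcal/mol holds eight of ten; this step is among those counted and lies inside that span. On a further step of the class, the class's rule gives its reaction energy at ωB97M-V/def2-TZVP as the one at B3LYP-D3(BJ)/def2-SVP less 6.9 kcal/mol, give or take 1.9 kcal/mol, as far as that span reaches from the median; it is the shift's spread that the margin measures: how near either level comes to the true value is another matter. This step by the rule: -51.2 kcal/mol less 6.9 kcal/mol comes to -58.1 kcal/mol, where ωB97M-V/def2-TZVP gives -59.3 kcal/mol; 1.2 kcal/mol apart, inside the margin.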